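What is actually drawn? The step as drawn is `C[C:8](=[O:1])[N:2](C)[Si:4](C)(C)c1cccnc1>>C/[C:8]([O:1][Si:4](C)(C)c1cccnc1)=[N:2]\C`. N2 carries a methyl group and the silicon Si4, and it is bonded to the carbonyl carbon C8. C8 bears a second methyl group and the oxygen O1. Si4 itself carries two methyl groups and a pyridyl ring. Si4-O1 forms and Si4-N2 breaks, while N2-C8 rises to a double bond and C8-O1 drops to a single bond. The step drawn here, read from left to right, is a 1,3-shift of a silyl group from nitrogen to oxygen.

What should such a step cost, judged from the structures alone? The forecaster pictured Si4 bridged between N2 and O1. The forecaster reasoned that the amide would partly give up its conjugation on the way there, and that this cost would set the barrier. It expected the pyridyl ring to make Si4 somewhat more accepting toward the incoming oxygen, which should lower the barrier a little. The forecaster argued that the silicon-oxygen bond would be stronger than the silicon-nitrogen bond. It reasoned that the carbon-nitrogen double bond of the product would only partly replace the lost conjugation, and that the step should run mildly downhill.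

Before any figure can be trusted, what exactly is being counted? Unless something else is named, an energy here is an electronic energy at ωB97M-V/def2-TZVP on geometries from B3LYP-D3(BJ)/def2-SVP in the gas phase, and a barrier is counted from the reactant at its lowest located minimum.

How high, then, is the saddle point? The calculation gives a 14.7 kcal/mol barrier in electronic energy above the reactant at its lowest located minimum at ωB97M-V/def2-TZVP//B3LYP-D3(BJ)/def2-SVP in the gas phase. The blind forecast of 22.0 kcal/mol for the barrier in electronic energy above the reactant at its lowest located minimum at ωB97M-V/def2-TZVP//B3LYP-D3(BJ)/def2-SVP in the gas phase came out 7.3 kcal/mol too high.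

Is a bare electronic barrier the right quantity to quote? Zero-point energy brings a 13.7 kcal/mol barrier in electronic energy with zero-point energy above the reactant at its lowest located minimum at ωB97M-V/def2-TZVP//B3LYP-D3(BJ)/def2-SVP in the gas phase. The enthalpy of activation is the heat content of the saddle point minus that of the reactant, with the vibrational and thermal energy of each included. On that count the step has a 13.6 kcal/mol barrier in enthalpy above the reactant at its lowest located minimum at ωB97M-V/def2-TZVP//B3LYP-D3(BJ)/def2-SVP in the gas phase. Free energy asks for two further choices: the treatment of low modes and the standard state. The harmonic treatment brings a 13.5 kcal/mol barrier in free energy (harmonic, 1 atm) above the reactant at its lowest located minimum at ωB97M-V/def2-TZVP//B3LYP-D3(BJ)/def2-SVP in the gas phase. The low-mode treatment brings a 13.8 kcal/mol barrier in free energy (low modes after Grimme, 1 atm) above the reactant at its lowest located minimum at ωB97M-V/def2-TZVP//B3LYP-D3(BJ)/def2-SVP in the gas phase. With the other standard state, the harmonic treatment has a 13.5 kcal/mol barrier in free energy (harmonic, 1 M) above the reactant at its lowest located minimum at ωB97M-V/def2-TZVP//B3LYP-D3(BJ)/def2-SVP in the gas phase. The low-mode treatment there has a 13.8 kcal/mol barrier in free energy (low modes after Grimme, 1 M) above the reactant at its lowest located minimum at ωB97M-V/def2-TZVP//B3LYP-D3(BJ)/def2-SVP in the gas phase.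

What happens if the structures stay fixed and only the method changes? With the saddle point and the minima on both sides kept as optimised at B3LYP-D3(BJ)/def2-SVP, the barrier in electronic energy above the reactant at its lowest located minimum in the gas phase comes to 16.9 kcal/mol at B3LYP-D3(BJ)/def2-SVP, 15.5 kcal/mol at B3LYP/6-31G(d), 16.0 kcal/mol at B3LYP-D3(BJ)/6-31G(d), 16.0 kcal/mol at M06-2X/def2-TZVP and 14.7 kcal/mol at ωB97M-V/def2-TZVP.

How far does each of these moves go? In electronic energy in the gas phase, the change from B3LYP-D3(BJ)/def2-SVP to B3LYP/6-31G(d)//B3LYP-D3(BJ)/def2-SVP lowers the barrier, counted from the reactant at its lowest located minimum, by 1.4 kcal/mol. In electronic energy in the gas phase, the change from B3LYP-D3(BJ)/def2-SVP to B3LYP-D3(BJ)/6-31G(d)//B3LYP-D3(BJ)/def2-SVP moves the barrier, counted from the reactant at its lowest located minimum, by 0.9 kcal/mol, which counts as about the same. In electronic energy in the gas phase, the change from B3LYP-D3(BJ)/def2-SVP to M06-2X/def2-TZVP//B3LYP-D3(BJ)/def2-SVP moves the barrier, counted from the reactant at its lowest located minimum, by 0.9 kcal/mol, which counts as about the same.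

Where does the step lead? The path ends with a reaction energy of 2.6 kcal/mol in electronic energy between the minima at the two ends of the path at ωB97M-V/def2-TZVP//B3LYP-D3(BJ)/def2-SVP in the gas phase. The calculation also has a reaction energy of 4.0 kcal/mol in electronic energy between the minima at the two ends of the path at B3LYP-D3(BJ)/def2-SVP in the gas phase. Next comes a reaction energy of 2.7 kcal/mol in electronic energy between the separate, relaxed molecules of the two sides at ωB97M-V/def2-TZVP//B3LYP-D3(BJ)/def2-SVP in the gas phase. The blind forecast of -4.0 kcal/mol for the reaction energy in electronic energy between the separate, relaxed molecules of the two sides at ωB97M-V/def2-TZVP//B3LYP-D3(BJ)/def2-SVP in the gas phase came out 6.7 kcal/mol too low.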